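In `Cl[C:2]#[N+:3][N-:1]c1ccccc1.C[C:6]#[C:4]C(F)F>>C[c:6]1[n:1](-c2ccccc2)[n:3][c:2](Cl)[c:4]1C(F)F`, a chlorine sits on C2 and a phenyl ring sits on N1, with N3 bonded to both of them. On the other partner a methyl group sits on C6 and a difluoromethyl group sits on C4, and these two carbons share a triple bond. C2-C4 forms and N1-C6 forms. The product carries a five-membered ring.

As drawn, from left to right, this step is a 1,3-dipolar cycloaddition of a nitrile imine to an alkyne.

How hard should the step be, judged from the structures alone? The forecaster reasoned that bending the two partners toward each other would dominate the barrier. It expected that distortion to be modest for a nitrile imine. The barrier above the complex of the two partners should then be low.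

How much energy should the step release? The forecaster reasoned that two sigma bonds gained for two pi bonds would release a great deal of energy. The new ring of the product should add to that. The fluorinated substituent should not alter the picture.

How high is the barrier in the calculation? The setting, unless another is named: electronic energy, ωB97M-V/def2-TZVP//B3LYP-D3(BJ)/def2-SVP, the gas phase, with a barrier measured from the complex of the two partners. The calculation gives the step a barrier that comes to 10.4 kcal/mol in electronic energy above the complex of the two partners at ωB97M-V/def2-TZVP//B3LYP-D3(BJ)/def2-SVP in the gas phase. Concerning the height of the saddle point, the blind forecast of 13.0 kcal/mol for the barrier in electronic energy above the complex of the two partners at ωB97M-V/def2-TZVP//B3LYP-D3(BJ)/def2-SVP in the gas phase was 2.6 kcal/mol too high.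

What does the barrier become in other kinds of energy? Zero-point energy is the first addition, giving a barrier that comes to 10.4 kcal/mol in electronic energy with zero-point energy above the complex of the two partners at ωB97M-V/def2-TZVP//B3LYP-D3(BJ)/def2-SVP in the gas phase. Enthalpy brings a barrier that comes to 9.5 kcal/mol in enthalpy above the complex of the two partners at ωB97M-V/def2-TZVP//B3LYP-D3(BJ)/def2-SVP in the gas phase. Free energy comes next, with a barrier that comes to 12.4 kcal/mol in free energy (harmonic, 1 atm) above the complex of the two partners at ωB97M-V/def2-TZVP//B3LYP-D3(BJ)/def2-SVP in the gas phase.

The treatment of low modes after Grimme gives each vibration an entropy between that of a harmonic oscillator and that of a free rotor, closer to the rotor the softer the vibration, while zero-point energy and enthalpy stay harmonic. With that treatment the step shows a barrier that comes to 11.5 kcal/mol in free energy (low modes after Grimme, 1 atm) above the complex of the two partners at ωB97M-V/def2-TZVP//B3LYP-D3(BJ)/def2-SVP in the gas phase. Changing the standard state brings a barrier that comes to 12.4 kcal/mol in free energy (harmonic, 1 M) above the complex of the two partners at ωB97M-V/def2-TZVP//B3LYP-D3(BJ)/def2-SVP in the gas phase. With the low modes after Grimme, that standard state brings a barrier that comes to 11.5 kcal/mol in free energy (low modes after Grimme, 1 M) above the complex of the two partners at ωB97M-V/def2-TZVP//B3LYP-D3(BJ)/def2-SVP in the gas phase.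

What do other levels of theory give on the same geometries? Keeping the structures of the saddle point and of the minima on both sides as B3LYP-D3(BJ)/def2-SVP gave them, the barrier in electronic energy above the complex of the two partners in the gas phase is 8.9 kcal/mol at B3LYP-D3(BJ)/def2-SVP, 8.2 kcal/mol at B3LYP-D3(BJ)/6-31G(d), 11.4 kcal/mol at M06-2X/def2-TZVP and 10.4 kcal/mol at ωB97M-V/def2-TZVP. Taken one at a time, with B3LYP-D3(BJ)/def2-SVP as the reference, B3LYP-D3(BJ)/6-31G(d)//B3LYP-D3(BJ)/def2-SVP moves the barrier, counted from the complex of the two partners, by no more than 0.7 kcal/mol, in electronic energy in the gas phase: the two values count as about the same. Next, with B3LYP-D3(BJ)/def2-SVP as the reference, M06-2X/def2-TZVP//B3LYP-D3(BJ)/def2-SVP gives a barrier, counted from the complex of the two partners, that is 2.5 kcal/mol higher, in electronic energy in the gas phase.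

Where does the step lead? The path ends with a -112.4 kcal/mol reaction energy in electronic energy between the minima at the two ends of the path at ωB97M-V/def2-TZVP//B3LYP-D3(BJ)/def2-SVP in the gas phase. Beside it stands a -105.9 kcal/mol reaction energy in electronic energy between the minima at the two ends of the path at B3LYP-D3(BJ)/def2-SVP in the gas phase. The blind forecast of -78.0 kcal/mol for the reaction energy in electronic energy between the minima at the two ends of the path at ωB97M-V/def2-TZVP//B3LYP-D3(BJ)/def2-SVP in the gas phase was 34.4 kcal/mol too high.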